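Two small molecules, one ring to close. The forecaster thought at once of a dipole meeting a two-atom partner. I start where it started, with the drawings alone.

Here is what I can read off. One molecule is `C/[N:7]=[NH+:5]/[O-:1]`, with a formally negative oxygen, a formally positive nitrogen next to it, and then a nitrogen that carries a methyl group. The other is `[CH2:6]=[NH:9]`, a carbon-nitrogen double bond with only hydrogens on it. To fix names, partner A is `C/[N:7]=[NH+:5]/[O-:1]`, which bears O1, N5 and N7, and partner B is `[CH2:6]=[NH:9]`, which bears C6 and N9. The product is `C[N:7]1[NH:9][CH2:6][O:1][NH:5]1`, a ring of five atoms. N7-N9 forms. C6-O1 forms. That closes the ring.

Now the forecaster's line of thought on the cost. The forecaster judged the three-atom unit to be a weakly activated dipole. It reasoned that the charge separation would be kept tightly. The forecaster assumed that the unsubstituted double bond would offer no polarising help. It expected a loss of pi bonding to be paid for before the new sigma bonds could repay it. The forecaster argued that lone pairs on neighbouring ring atoms would repel each other in the developing ring, and that this would add to the cost. Its barrier should therefore sit above what activated dipoles need.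

Next, the two new bonds. The forecaster pictured the oxygen as the more nucleophilic end of the dipole. It thought the imine carbon would be the more electrophilic site of the other molecule. The carbon-oxygen contact was expected to be the tighter of the two at the saddle point. For the other side, the forecaster reasoned that two nitrogens with a lone pair each would repel one another. It expected the methyl group to get slightly in the way there as well. The nitrogen-nitrogen contact should then be the longer one.

And the look of the saddle point as a whole. The forecaster reasoned that the bonds would be only partly made and the pi systems only partly undone. It guessed a central transition state.

That is the forecast. Now I go through the calculation item by item, geometry ahead of energy.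

I take the nitrogen-nitrogen side. The optimised saddle point has N7-N9 at 1.90 Å at the transition state. For this distance, the forecast of 2.32 Å for N7-N9 was 0.42 Å too long.

I move to the oxygen side. There the same structure shows C6-O1 at 1.86 Å. The forecast of 1.98 Å for C6-O1 was 0.12 Å too long, which counts as a hit.

A check that this is a true saddle point: the vibrational analysis returns a single imaginary frequency of 519i cm-1. Within that mode, of the stretching of the two forming bonds in the imaginary mode, N7-N9 makes up 49%.

How far have the bonds come? I need a convention for that: by bond order is meant the Wiberg bond order in the IAO basis, by charge the IAO charge, at B3LYP-D3(BJ)/def2-SVP. With it in hand, N7-N9 has covered 51% of the way to its product bond order at the transition state. On the other side, C6-O1 has covered 56% of the way to its product bond order. Averaged, the two forming bonds have made 54% of their change in bond order on average. On the position along the path, the blind forecast that the transition state would be central holds: this is a central transition state.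

What does it cost to get there? I set the convention for energies: energies are given in electronic energy at ωB97M-V/def2-TZVP//B3LYP-D3(BJ)/def2-SVP in the gas phase, unless something else is named, and a barrier is counted from the separated molecules. I split the cost at the geometry level, where the 23.5 kcal/mol of electronic energy to distort partner A, the 9.2 kcal/mol of electronic energy to distort partner B and the electronic interaction energy of -11.9 kcal/mol between them add up to the barrier of 20.8 kcal/mol in electronic energy above the separated molecules at B3LYP-D3(BJ)/def2-SVP in the gas phase. Between the two partners, the electronic distortion energy of partner B at B3LYP-D3(BJ)/def2-SVP in the gas phase, 9.2 kcal/mol, is smaller than that of partner A, 23.5 kcal/mol.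

That leaves the height itself. The single-point energy on that geometry yields a barrier in electronic energy above the separated molecules at ωB97M-V/def2-TZVP//B3LYP-D3(BJ)/def2-SVP in the gas phase that comes to 23.6 kcal/mol. As to the height, the blind forecast of 25.0 kcal/mol for the barrier in electronic energy above the separated molecules at ωB97M-V/def2-TZVP//B3LYP-D3(BJ)/def2-SVP in the gas phase was 1.4 kcal/mol too high, which counts as a hit.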